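`FC(F)[C:4](=[CH2:3])[N-:8][N+:5]#[C:1]c1ccccc1>>FC(F)[C:4]1=[N:8][N:5]=[C:1](c2ccccc2)[CH2:3]1`

`CCC[C:4](=[CH2:3])[N-:8][N+:5]#[C:1]c1ccccc1>>CCC[C:4]1=[N:8][N:5]=[C:1](c2ccccc2)[CH2:3]1`

The two reactions drawn here belong to one class: read from left to right, each is a 1,5-electrocyclisation of an N-vinyl nitrile imine.

The one change between the two structures: C4 carries a difluoromethyl group in the difluoromethyl member and a propyl group in the propyl member; everything else is drawn alike. Each reactant is an open chain. Reading from the methylene end, C3 is double-bonded to C4, C4 is singly bonded to N8, which has the formal negative charge, N8 is bonded to N5, which has the formal positive charge, and N5 is triply bonded to C1, which bears a phenyl ring. The bond changes are the same in both members, so I note them once. C1-C3 forms, the one new bond as drawn, and it joins the two ends of the chain; nothing breaks as drawn. C4-C3 drops to a single bond. N8-C4 rises to a double bond. C1-N5, drawn triple in the reactant, is drawn double in the product. The varied group sits on C4: that atom is outside the new bond but directly bonded to C3, one end of it. Both products are neutral five-membered rings of C1, N5, N8, C4 and C3, with C3 as a ring methylene, phenyl on C1 and the varied group on C4.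

A gap is called only where it is larger than 1.0 kcal/mol; one set of geometries, from the gas phase, serves both media; all barriers here are electronic energies from one level, B3LYP-D3(BJ)/def2-SVP; the two barriers have the same kind of zero: the reactant at its lowest located minimum.

In the gas phase the calculation gives 18.2 kcal/mol for the difluoromethyl member and 17.0 kcal/mol for the propyl member: the two lie 1.2 kcal/mol apart, and the propyl member has the lower barrier.

In a conductor-like polarizable continuum model of toluene one finds a barrier of 17.9 kcal/mol for the difluoromethyl member and of 16.7 kcal/mol for the propyl member; the gap is 1.2 kcal/mol, and the lower barrier is the propyl member's.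

Going from the gas phase to the conductor-like model of toluene, the barrier of the difluoromethyl member moves by -0.3 kcal/mol, that of the propyl member by -0.3 kcal/mol; the gap, the propyl member's barrier less the difluoromethyl member's, stays at -1.2 kcal/mol: unchanged to the tenth.

Over 86 counted pairs, made of 59 reactions of this class, by size, the median move is 0.3 kcal/mol for a barrier and 0.2 kcal/mol for a gap, and eight gaps of ten move by 0.4 kcal/mol or less; the order that is called in the gas phase, in 41 pairs, stands in the conductor-like model of toluene in 32, is turned round in none and is too close to call in 9; the count takes in this pair too.

Turning to a further pair of the class, carry the gap over from the gas phase to the conductor-like model of toluene unchanged and allow 0.4 kcal/mol, which covers eight cases of ten; against a gap's 0.2 kcal/mol, a barrier's own median move is 0.3 kcal/mol: more, but not twice as much; these numbers are on the change of medium alone, not on how true the continuum model is.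

The gap of this pair moves by 0.0 kcal/mol, which lies within the 0.4 kcal/mol that covers eight cases of ten; the order of the two holds, with the propyl member the lower in the gas phase as in the conductor-like model of toluene.

How often such an estimate holds was counted on some computed cases of the class; for further cases it may hold less often.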